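`Cc1cc[n:3][c:9]([N:8]=[N+:7]=[N-:4])c1`

One new bond has to be made, N3-N4, and the reaction as drawn is `Cc1cc[n:3][c:9]([N:8]=[N+:7]=[N-:4])c1>>Cc1cc[n:3]2[c:9](c1)[n:8][n:7][n:4]2`. The step drawn here, read from left to right, is an azide-tetrazole ring closure. Nothing has to be cut off: every atom on the left is still there on the right, and nothing leaves. So the whole job is to join two nitrogens that start out apart.

Read the left side atom by atom. The ring has six members, one of them the nitrogen N3, and a methyl group stands on the carbon across the ring from N3. That methyl group is on none of the bonds that change. C9 is the ring carbon right beside N3, and it carries the azide chain, which runs N8, N7, N4 outward from the ring. The chain is drawn with a plus charge on N7 and a minus charge on N4, so N4 is the charged far end of the chain. The two atoms that have to meet are therefore the ring nitrogen N3 and that chain end N4, and the atoms between them are C9, N8 and N7.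

Three other bonds are drawn differently on the two sides. C9-N8 is a single bond on the left, N8-N7 and N7-N4 are double bonds there, and on the right all three lie in the new aromatic ring. The right side holds a five-membered ring of four nitrogens and one carbon, fused to the six-membered ring, and it is drawn with no charges at all.

A synthetic chemist wants a few plain things from this. Is there an intermediate to worry about between left and right, or a single passage? How high is the pass? Where along the way does it lie? And how much is there to choose between the two ends?

Two yardsticks are needed from here on. For the energies, unless something else is named, an energy here is an electronic energy at B3LYP-D3(BJ)/def2-SVP in the gas phase, and a barrier is counted from the minimum at the reactant end of the path. For the bonds, the bond orders are of Wiberg's kind, in the IAO basis.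

Take the passage itself. The path runs in one stage.

On the climb, the distance to keep an eye on is the gap between N3 and N4. At 26% of the stretch of the path in which the bonds change the electronic energy at B3LYP-D3(BJ)/def2-SVP in the gas phase is 18.6 kcal/mol above the minimum at the reactant end of the path, with N3-N4 at 2.20 Å (bond order 0.24).

Next, look for the top of the climb. The transition state comes at 47% of the stretch of the path in which the bonds change. For the height of that top, the calculation finds a barrier of 20.3 kcal/mol in electronic energy above the minimum at the reactant end of the path at B3LYP-D3(BJ)/def2-SVP in the gas phase. Beside it stands a barrier of 19.8 kcal/mol in electronic energy above the minimum at the reactant end of the path at ωB97M-V/def2-TZVP//B3LYP-D3(BJ)/def2-SVP in the gas phase. And how does that spot rate against the bond changes? Judged by how far the bond changes have come, the transition state is early.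

Now return to the ring nitrogen and the chain end, the two atoms to watch. At 49% of the stretch of the path in which the bonds change the electronic energy at B3LYP-D3(BJ)/def2-SVP in the gas phase is 20.3 kcal/mol above the minimum at the reactant end of the path, with N3-N4 at 1.97 Å (bond order 0.46). Here, the point at 49% of that stretch is not the path's end: its energy stands 19.3 kcal/mol above the minimum at the product end of the path. Between the two ends of the step the calculation has a 1.0 kcal/mol reaction energy in electronic energy between the minima at the two ends of the path at B3LYP-D3(BJ)/def2-SVP in the gas phase. With the geometries unchanged, a better level, ωB97M-V/def2-TZVP, gives this step a reaction energy of -4.7 kcal/mol. In electronic energy the step is therefore downhill, not uphill.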